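In `[H]/N=[C:1](\[N:2]=[C:9](/C)N)[N:8](C)N>>C[C:9](N)([N:2]=[C:1]=N)[N:8](C)N`, the bond to make is N8-C9 and the bond to break is N8-C1. A carbon-nitrogen bond forms, a carbon-nitrogen bond breaks, a carbon-nitrogen single bond becomes a double bond and a carbon-nitrogen double bond becomes a single bond: this pattern the step shares with the other members of its class, steps that start from one molecule, all from a public data set, all recomputed alike. Of a structure only the changing bonds, and which of them have an atom in common, decide on membership; 10 non-hydrogen atoms is the largest member's size.

What kind of molecule is the reactant? It is a single open chain with no ring as drawn. N2 stands between C1 and C9, joined to C1 by a single bond and to C9 by a double bond.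

What sits at the reacting atoms? C1 carries three nitrogens: N2 and N8 by single bonds, and an imine nitrogen with its hydrogen by a double bond. C9 carries a methyl group and an amino group besides N2. N8 carries a methyl group and an amino group besides C1, and the link to that amino group is a nitrogen-nitrogen single bond.

How do the bonds shift? N8 passes from C1 to C9, across N2. At the saddle point the reacting atoms N8, C1, N2 and C9 form a ring of four atoms. C9-N2 drops to a single bond and C1-N2 rises to a double bond.

What is new in the product? It is a carbodiimide: C1 now bears two double bonds, one to N2 and one to the imine nitrogen. C9 now bears four single bonds, and the new one goes to N8.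

On geometries from B3LYP-D3(BJ)/def2-SVP throughout: electronic energies in the gas phase, with barriers from the minimum at the reactant end of the path. This step's barrier is 47.7 kcal/mol at B3LYP-D3(BJ)/def2-SVP and 44.9 kcal/mol at ωB97M-V/def2-TZVP: it moves by -2.8 kcal/mol. In its class, 116 steps computed alike, the same change comes to -1.3 kcal/mol in the median and to between -3.4 kcal/mol and +0.4 kcal/mol in eight of ten: this step lies inside that span. The class's median move, -1.3 kcal/mol, is smaller than the allowance, so it is the allowance that counts; for a next step computed alike expect the barrier at ωB97M-V/def2-TZVP within 2.1 kcal/mol of its barrier at B3LYP-D3(BJ)/def2-SVP plus the class's median: it held in eight of ten or more of these steps. With nothing added this step's barriers at B3LYP-D3(BJ)/def2-SVP and at ωB97M-V/def2-TZVP lie 2.8 kcal/mol apart; adding the median gives 46.4 kcal/mol and leaves 1.5 kcal/mol: within the allowance. This step is one of the 116 steps counted.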